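`C1COC([CH2:11]/[CH:9]=[CH:10]\[CH:7]=[CH:3]/[CH:1]=[CH2:8])O1>>C1COC(/[CH:11]=[CH:9]/[CH:10]=[CH:7]\[CH:3]=[CH:1]/[CH3:8])O1`

`C1CC([CH2:11]/[CH:9]=[CH:10]\[CH:7]=[CH:3]/[CH:1]=[CH2:8])C1>>C1CC(/[CH:11]=[CH:9]/[CH:10]=[CH:7]\[CH:3]=[CH:1]/[CH3:8])C1`

The two reactions drawn here belong to one class: read from left to right, each is a [1,7]-sigmatropic hydrogen shift.

The single change between the two structures is the group on C11: a 1,3-dioxolan-2-yl group in the 1,3-dioxolan-2-yl member and a cyclobutyl group in the cyclobutyl member. Each reactant is an open seven-carbon chain running C8, C1, C3, C7, C10, C9, C11, with double bonds between C8 and C1, C3 and C7, and C10 and C9, alternating with single bonds. C8 is a terminal methylene carbon, and C11 is a methylene carbon carrying H11 and the ring. The 1,3-dioxolan-2-yl group is a five-membered ring of three carbons and two oxygens, attached through the carbon between the oxygens; the cyclobutyl group is a four-membered all-carbon ring, attached through one ring carbon. In both reactions the H11-C11 bond breaks and the H11-C8 bond forms. C11-C9, C10-C7 and C3-C1 each rise to a double bond, and C9-C10, C7-C3 and C1-C8 each drop to a single bond. The changed group stands directly on C11, a reacting atom that loses a bond. Each product is an open triene in which C8 is a methyl carbon carrying the former H11 and C11 is a doubly bonded chain carbon bearing the ring.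

All barriers here are electronic energies from one level, B3LYP-D3(BJ)/def2-SVP; which barrier is the lower is said only for gaps over 1.0 kcal/mol; for either member a barrier is the height above the reactant at its lowest located minimum; the geometries come from the gas phase for both media.

In the gas phase, the 1,3-dioxolan-2-yl member has a barrier of 22.8 kcal/mol and the cyclobutyl member one of 20.7 kcal/mol; the gap is 2.1 kcal/mol, and the lower barrier is the cyclobutyl member's.

In a conductor-like polarizable continuum model of acetonitrile the barrier is 22.4 kcal/mol for the 1,3-dioxolan-2-yl member and 21.3 kcal/mol for the cyclobutyl member; the gap is 1.1 kcal/mol, and the lower barrier is the cyclobutyl member's.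

From the gas phase to the conductor-like model of acetonitrile the 1,3-dioxolan-2-yl member's barrier moves by -0.4 kcal/mol and the cyclobutyl member's by +0.6 kcal/mol; the cyclobutyl member's barrier less the 1,3-dioxolan-2-yl member's makes a gap of -2.1 kcal/mol before the change and of -1.1 kcal/mol after, a move of 1.0 kcal/mol.

Among 164 counted pairs that 66 reactions of the class form, the sizes of the moves have these medians: 0.5 kcal/mol for a barrier, 0.1 kcal/mol for a gap; for eight of ten gaps the move is 0.5 kcal/mol or less; among the 102 pairs with a called gap in the gas phase the order is the same in the conductor-like model of acetonitrile for 95, the other way round for none and too close to call for 7; this pair is one of those counted.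

If a further pair of this class is in question, the estimate of the gap in the conductor-like model of acetonitrile is the gap in the gas phase, to within 0.5 kcal/mol in eight cases of ten; the barriers themselves move at least twice as far: 0.5 kcal/mol in the median against 0.1 kcal/mol; the 0.5 kcal/mol comes from the spread of the gaps' moves and says nothing of the error of the continuum model.

This pair's gap moves by 1.0 kcal/mol, beyond the allowance of 0.5 kcal/mol; the cyclobutyl member has the lower barrier in the gas phase and in the conductor-like model of acetonitrile alike: the order holds.

How often such an estimate holds was counted on some computed cases of the class; for further cases it may hold less often.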